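`C1CC1[C@H:5]1[N:2]=[CH:6][CH2:8]1`

A cyclopropyl group sits on C5, and it is the one substituent the molecule carries. C5 also bears a hydrogen and is drawn as a stereocentre, bonded to N2 on one side and to C8 on the other. C8 is a plain methylene with two hydrogens and no group on it. C6, next to it, carries one hydrogen and is joined to N2 by the double bond of the ring. The reactant is `C1CC1[C@H:5]1[N:2]=[CH:6][CH2:8]1`. Its main ring holds four atoms, one of them nitrogen, and the cyclopropyl group adds a second ring of three carbons. Walking round the main ring, a reader passes C5, N2, C6, C8 and comes back to C5.

The reaction opens that ring by cutting one of its carbon-carbon bonds. C8-C5 breaks. C8-C6 rises to a double bond, N2-C5 rises to a double bond, and C6-N2 drops to a single bond. The three-carbon ring stays as drawn in the reactant, with all its bonds in place. The product is `C1CC1/[CH:5]=[N:2]/[CH:6]=[CH2:8]`, an open chain with the nitrogen inside it. The cyclopropyl group stays on C5, which now stands at one end of the chain with its hydrogen and a double bond to N2. C6 keeps its hydrogen and sits between N2 and C8. C8 is the methylene at the other end of the chain. The two double bonds of the product are separated by one single bond. Reactant and product hold the same atoms, so this is a rearrangement within one molecule.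

For this reaction's class there is a card, counted over 46 reactions that we computed ourselves; as drawn, each is a four-electron ring opening of a 1-azetine, and each has a path that joins its two ends; all of them are computed here along the path that forms the new carbon-nitrogen double bond in the (E) form, and start from a 1-azetine with a group at position 4, the saturated carbon on nitrogen. The level is ωB97M-V/def2-TZVP//B3LYP-D3(BJ)/def2-SVP in the gas phase, the energies are electronic, and a barrier counts from the minimum at the reactant end of the path. The card's barriers have a median of 30.6 kcal/mol; eight of ten lie between 26.7 kcal/mol and 34.4 kcal/mol. As an estimate for a member left out, the median of the others has a mean absolute error of 2.3 kcal/mol; for 59% of the members it lies within two kcal/mol. Made without this reaction, the estimate is 30.6 kcal/mol. Its calculated barrier is 31.9 kcal/mol. That lies inside the span of the card's middle eight tenths. The estimate missed by 1.3 kcal/mol, too low; that is smaller than the card's mean error of 2.3 kcal/mol. At the saddle point, C8-C5 measures 2.06 Å to 2.11 Å in eight of ten of the card's reactions, 2.09 Å by the card's estimate and 2.09 Å in the calculation. The saddle point is central, judged by how far the bond changes have come.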